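Let us put the step on the board and read the groups off it as drawn: `O=[C:7]=[C:3](F)F.Clc1ccccc1C[C:4]#[CH:6]>>O=[C:7]1[C:3](F)(F)[CH:6]=[C:4]1Cc1ccccc1Cl`. On the left, C7 carries the oxygen, and its neighbour C3 carries two fluorines. In the second molecule, the terminal carbon C6 carries a hydrogen. The inner alkyne carbon C4 carries a methylene group, and that methylene sits on a benzene ring with a chlorine on the neighbouring ring carbon.

Now we ask what has to change. C3-C6 forms. C7-C4 forms. A ring closes through C3, C6, C4 and C7. C3-C7 drops to a single bond. C4-C6 is drawn triple on the left and double on the right. In the product as drawn, the two fluorines therefore stand on the ring carbon next to the hydrogen-bearing carbon, and the carbonyl stands next to the carbon with the side chain.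

As drawn, from left to right, this step is a [2+2] cycloaddition of a ketene with an alkyne to a cyclobutenone.

So we have two questions for the board. How high is the barrier for this step? And how far does that number differ from one level to the next?

We begin with the level at which the structures were found: the saddle point and the minima on both sides are optimised at B3LYP-D3(BJ)/def2-SVP, and every other level here is a single point on those geometries. The setting, unless another is named: electronic energy, B3LYP-D3(BJ)/def2-SVP, the gas phase, with a barrier measured from the separated molecules.

For the climb to the saddle point, the calculation gives a barrier of 2.0 kcal/mol in electronic energy above the separated molecules at B3LYP-D3(BJ)/def2-SVP in the gas phase. The whole step, from left to right, has a reaction energy that comes to -74.4 kcal/mol in electronic energy between the separate, relaxed molecules of the two sides at B3LYP-D3(BJ)/def2-SVP in the gas phase.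

We take the other levels one after another, starting with the name nearest to our reference. What does B3LYP/6-31G(d) say? Here we have a barrier of 8.4 kcal/mol in electronic energy above the separated molecules at B3LYP/6-31G(d)//B3LYP-D3(BJ)/def2-SVP in the gas phase. Beside it stands a reaction energy that comes to -71.0 kcal/mol in electronic energy between the separate, relaxed molecules of the two sides at B3LYP/6-31G(d)//B3LYP-D3(BJ)/def2-SVP in the gas phase. With B3LYP-D3(BJ)/def2-SVP as the reference, B3LYP/6-31G(d)//B3LYP-D3(BJ)/def2-SVP gives a barrier, counted from the separated molecules, that is 6.4 kcal/mol higher, in electronic energy in the gas phase.

Let us write a new name on the board. What do we find at PBE0-D3(BJ)/def2-TZVP? This single point brings a barrier of 2.1 kcal/mol in electronic energy above the separated molecules at PBE0-D3(BJ)/def2-TZVP//B3LYP-D3(BJ)/def2-SVP in the gas phase. For the whole step we now read a reaction energy that comes to -78.5 kcal/mol in electronic energy between the separate, relaxed molecules of the two sides at PBE0-D3(BJ)/def2-TZVP//B3LYP-D3(BJ)/def2-SVP in the gas phase. With B3LYP-D3(BJ)/def2-SVP as the reference, PBE0-D3(BJ)/def2-TZVP//B3LYP-D3(BJ)/def2-SVP moves the barrier, counted from the separated molecules, by no more than 0.1 kcal/mol, in electronic energy in the gas phase: the two values count as about the same.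

One name is left on our list. How high is the saddle point at ωB97X-D/def2-TZVP? There the step has a barrier of 8.0 kcal/mol in electronic energy above the separated molecules at ωB97X-D/def2-TZVP//B3LYP-D3(BJ)/def2-SVP in the gas phase. With it comes a reaction energy that comes to -73.9 kcal/mol in electronic energy between the separate, relaxed molecules of the two sides at ωB97X-D/def2-TZVP//B3LYP-D3(BJ)/def2-SVP in the gas phase. With B3LYP-D3(BJ)/def2-SVP as the reference, ωB97X-D/def2-TZVP//B3LYP-D3(BJ)/def2-SVP gives a barrier, counted from the separated molecules, that is 6.0 kcal/mol higher, in electronic energy in the gas phase.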